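The question is which bonds have to be made and broken on the way from the left side to the right side of `Fc1c(F)c(F)c([C:4]([O:2][CH2:8][C:7]#[CH:1])=[CH2:3])c(F)c1F>>Fc1c(F)c(F)c([C:4](=[O:2])[CH2:3][CH:1]=[C:7]=[CH2:8])c(F)c1F`, and what each side is as a molecule.

C3-C1 has to be made and O2-C8 has to be broken. As drawn, from left to right, this step is a propargyl Claisen-type [3,3]-sigmatropic rearrangement to an allene.

The reactant is an enol ether and a propargyl ether in one molecule. Its oxygen O2 links C4, the vinyl carbon that carries the methylene end C3 through a double bond, to the methylene carbon C8, and C8 is joined to the alkyne carbon C7. The alkyne ends in C1, which bears one hydrogen. The product is an isomer of the reactant, an aryl ketone with an allene in its chain. In it, C4 is the carbonyl carbon and O2 the carbonyl oxygen, C3 is a methylene group between the carbonyl carbon and the allene, and C1, C7 and C8 are the three allene carbons, with C8 as the methylene end.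

The atoms C3, C4, O2, C8, C7 and C1 make up a chain with C3 and C1 at its two ends and O2-C8 at its centre, and at the transition state these reacting atoms form a ring of six atoms. C4-O2 rises to a double bond, C3-C4 drops to a single bond, and C8-C7 rises to a double bond. C7-C1 is drawn triple in the reactant and double in the product. C4 carries the pentafluorophenyl ring, the one substituent other than hydrogen on the reacting atoms.

The geometries, the harmonic frequencies and the energies all come from one level, B3LYP-D3(BJ)/def2-SVP in the gas phase; throughout this class one molecule becomes another; both reaction energies are taken between the reactant and the product, each at its lowest located minimum, the reactant side's energy being taken off the product side's. This step's reaction energy is -26.0 kcal/mol in electronic energy and -26.5 kcal/mol with zero-point energy: a correction of -0.5 kcal/mol. Zero-point energy is what vibrations hold even at absolute zero; the number of molecules stays the same, so no free motion is traded for vibration: the correction comes from vibrations that have grown stiffer or softer. Whatever the class, over 14,077 computed steps in which one molecule becomes another, the largest with 26 non-hydrogen atoms, the middle one of the corrections is 0.0 kcal/mol; four in five stay between -0.9 kcal/mol and +1.8 kcal/mol; so a step of no known class is estimated by its electronic reaction energy unchanged, with 1.8 kcal/mol as the margin. Narrowed to this class (197 counted steps) the median correction is -0.9 kcal/mol and four in five fall between -1.2 kcal/mol and -0.3 kcal/mol; this step lies inside that range. With the class known, take 0.9 kcal/mol off a further step's electronic reaction energy to get the one with zero-point energy, with a margin of 0.6 kcal/mol, as far as that range reaches from the median; it is the correction's spread that the margin measures: how accurate the reaction energy is at this level is another matter. This step by the coarser rule: -26.0 kcal/mol unchanged, against -26.5 kcal/mol from the calculation, a gap of 0.5 kcal/mol, inside that rule's margin of 1.8 kcal/mol. With the class's median instead, -26.0 kcal/mol less 0.9 kcal/mol makes -26.9 kcal/mol, 0.4 kcal/mol away from the computed -26.5 kcal/mol, inside the class's margin of 0.6 kcal/mol; here the class's rule comes nearer.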